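A: Start with what the forecaster could see. It had the two structures, `C[c:7]1[cH:6][c:3](C)[c:2](O)[nH]1` and `CC1=CC2(C)NC12O`, the list of changing bonds, and the level and medium of the calculation. It had no energy, no length and no bond order.

B: And what do the drawings alone say?

A: The reactant is a five-membered ring with one nitrogen. C2 bears the hydroxy group, C7 a methyl group, and both are joined to the nitrogen. In the product the bond C2-C7 forms. That gives a three-membered ring of C2, C7 and nitrogen, fused to a four-membered ring of C2, C3, C6 and C7.

B: How did the forecaster get from there to a barrier?

A: The forecaster reasoned that the cyclic pi system would be dismantled while two small rings are created at once. It expected the forward direction to cost a great deal of energy. The forecaster thought that the reverse opening would need only a small barrier of its own, so the forward barrier should be the reaction energy plus that remainder. The substituents were expected to change this very little.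

B: And the geometry of the saddle point?

A: The forecaster argued that a step so costly should have a transition state like the product. It expected the cross-ring separation of C2 and C7 to have contracted a long way toward a single bond.

B: Then the geometry. Where does the calculation put the two carbons?

A: The calculation gives a C2-C7 distance of 1.91 Å at the transition state, against a C2-C7 distance of 1.48 Å at the product end of the path.

B: How far along is the bond itself?

A: A convention is needed: bond orders are Wiberg bond orders in the IAO basis and charges are IAO charges, at B3LYP-D3(BJ)/def2-SVP. The calculation finds a bond order of 0.39 for C2-C7 at the transition state, and C2-C7 stands at 36% of its change in bond order. As for the course, the path runs in one stage.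

B: What about the bonds of the four-membered ring?

A: The calculation gives a bond order of 0.97 for C2-C3 at the transition state, a bond order of 1.56 for C3-C6 and a bond order of 1.22 for C7-C6.

B: Now the energies. Under which convention?

A: Here the level is ωB97M-V/def2-TZVP//B3LYP-D3(BJ)/def2-SVP in the gas phase and the energies are given in electronic energy, unless something else is named; a barrier is counted from the minimum at the reactant end of the path. The calculation gives a reaction energy of 69.0 kcal/mol in electronic energy between the minima at the two ends of the path at ωB97M-V/def2-TZVP//B3LYP-D3(BJ)/def2-SVP in the gas phase.

B: And the climb to the saddle point?

A: The calculation gives a barrier of 96.3 kcal/mol in electronic energy above the minimum at the reactant end of the path at ωB97M-V/def2-TZVP//B3LYP-D3(BJ)/def2-SVP in the gas phase.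

B: Take the verdicts item by item, beginning with the length.

A: On the distance: the blind forecast of 1.92 Å for C2-C7 at the transition state came out 0.01 Å too long, which counts as a hit.

B: The position of the saddle point?

A: On that point, the blind forecast that the transition state would be late does not hold: the saddle point is early.

B: And the barrier?

A: On the barrier: the blind forecast of 76.0 kcal/mol for the barrier in electronic energy above the minimum at the reactant end of the path at ωB97M-V/def2-TZVP//B3LYP-D3(BJ)/def2-SVP in the gas phase came out 20.3 kcal/mol too low.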